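The forecaster could see the structures and which bonds change, and it could see no number from the calculation, neither an energy nor a length. The drawing is all a chemist gets at this stage: `c1c(ccc(-[c:5]2nc(-c3c4ccccc4sn3)s[c:8]2[CH2:7])c1)Cl.c1ccccc1S(=O)(=O)[CH:1]=[CH2:3]>>[c:8]1([CH2:7][CH2:3][CH:1]S(c2ccccc2)(=O)=O)[c:5](-c2ccc(cc2)Cl)nc(s1)-c1nsc2c1cccc2`. What happens here is an attack of a carbon radical on an alkene with an acceptor group.

Reading the drawing is simple enough. C7 is the methylene carbon on C8, and C8 belongs to a five-membered ring that holds sulfur and nitrogen. Its ring neighbour C5 carries the chlorophenyl group. C3 is the unsubstituted end of the alkene in the phenyl vinyl sulfone, and C1 carries the sulfonyl group. As drawn, C7-C3 forms, C3-C1 drops to a single bond, and the product has its radical carbon at C1. A synthetic chemist wants two things from this drawing: how high the barrier stands, and how long C7-C3 is at the transition state.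

The forecaster pictured a radical at C7 spread over the ring much like a benzyl radical. It reasoned that addition would sacrifice this spreading. It thought that the sulfonyl group would offer only limited stabilisation of the new radical at C1. The forecaster judged that the radical would have only some donor ability, and that polar help should be limited. The forecaster pictured the large flat ring system lying against the phenyl sulfone before reaction, with attraction gained in that contact. It reasoned that part of this contact would have to be given up at the transition state, and that the barrier should stand clearly above that of separated partners. The forecaster reasoned that the spread-out radical should make the C7-C3 distance at the saddle point slightly shorter than for a simple alkyl radical.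

The origin of the coordinates and energies is the neural network potential OrbMol v2. Barriers start from the complex of both partners, as gas-phase electronic energy.

For the step itself the calculation finds a barrier that comes to 14.6 kcal/mol. The blind forecast of 12.0 kcal/mol for the barrier lies 2.6 kcal/mol under the calculated value. The step as a whole has a reaction energy that comes to -9.5 kcal/mol between the minima at either end. The start is one located arrangement of the partners, in one conformer, which need not be the lowest.

Now the geometry, bond by bond. The alkene bond shows C3-C1 at 1.32 Å at the path's reactant end, C3-C1 measuring 1.36 Å in the transition structure and C3-C1 measuring 1.48 Å at the end of the path. The link between the ring and the methylene carbon has C8-C7 of length 1.36 Å in the path's first minimum, C8-C7 measuring 1.42 Å at the transition state and C8-C7 measuring 1.50 Å at the end of the path. Inside the ring the optimised structures give C5-C8 measuring 1.43 Å at the path's start, C5-C8 measuring 1.39 Å at the transition state and C5-C8 measuring 1.37 Å at the path's product end. The new bond appears with a C7-C3 length of 1.55 Å at the product end and with C7-C3 measuring 2.11 Å at the saddle. The guess of 2.26 Å for C7-C3 is 0.15 Å longer than the calculated value. The potential was trained to match ωB97M-V with def2-TZVPD.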